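A forecaster shown only the structures would think of the alkene before anything else. The case under discussion is the reaction `CC(C)(C)[N+:3](=[CH2:6])[O-:7].C[CH:5]=[CH2:4]>>CC(C)(C)[N:3]1[CH2:6][C@H:5](C)[CH2:4][O:7]1`. The step drawn here, read from left to right, is a 1,3-dipolar cycloaddition of a nitrone to an alkene. In the terms used throughout this discussion, partner A is `[CH2:6]=[N+:3]([O-:7])C(C)(C)C`, which bears N3, C6 and O7, and partner B is `[CH2:4]=[CH:5]C`, which bears C4 and C5.

The drawing itself settles a good deal. N3 carries the tert-butyl group and a positive formal charge, and it is bonded to C6 and to O7, which bears the negative formal charge. In the alkene, C5 carries the methyl group and C4 is the methylene end. Two bonds form, C6-C5 and O7-C4, and they close a ring of five atoms in which N3 and O7 remain neighbours. C6-N3 drops to a single bond, and C5-C4 drops to a single bond.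

The forecaster reasoned that an unactivated alkene like propene should give a barrier above those of activated partners. The tert-butyl group on N3 was thought to raise it slightly. For the geometry, the forecaster reasoned that carbon-carbon overlap would be the stronger of the two and that the methyl group on C5 would favour the new bond there; the second premise is probably mistaken, since the methyl group hinders C5 and normally steers the nitrone carbon to the methylene end. The forming O7-C4 bond was expected to be the longer of the two at the saddle point. The forecaster pictured both forming bonds as still extended and both fragments as only mildly distorted; it concluded that the transition state should be early on a modestly exothermic path.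

The discussion now moves to the calculation, which locates a saddle point with a single imaginary frequency of 414i cm-1. On the question of how many stages there are, the path has a single stage. This transition state is the exo one.

The optimised structure has C6-C5 at 2.11 Å at the transition state. The forecast of 2.20 Å for C6-C5 was 0.09 Å too long, which counts as a hit. On the oxygen side stands O7-C4 at 2.13 Å. The forecast of 2.32 Å for O7-C4 was 0.19 Å too long. For comparison, the finished ring has C6-C5 at 1.54 Å at the product end of the path and O7-C4 at 1.43 Å.

Lengths are one measure of the saddle point, and bond orders are another. Charges are IAO charges and bond orders are Wiberg bond orders in the IAO basis, at B3LYP-D3(BJ)/def2-SVP. The two new bonds show a C6-C5 bond order of 0.43 at the transition state and an O7-C4 bond order of 0.37. The remaining bonds of the ring stand at a C6-N3 bond order of 1.35, a C5-C4 bond order of 1.50 and an N3-O7 bond order of 1.22. Expressed as progress, C6-C5 stands at 44% of its change in bond order, and O7-C4 stands at 38% of its change in bond order. The two forming bonds have made 41% of their change in bond order on average, and the calculation assigns a synchronicity of 0.93 at the transition state. The blind forecast that the transition state would be early does not hold: the transition state is central.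

The partners at this point carry a net charge of -0.01 e on partner A at the transition state and a net charge of 0.01 e on partner B at the transition state. As for the frontier orbitals of the separated molecules, the gap from the HOMO of partner A to the LUMO of partner B at B3LYP-D3(BJ)/def2-SVP, 6.5 eV, and the gap from the HOMO of partner B to the LUMO of partner A at B3LYP-D3(BJ)/def2-SVP, 6.4 eV, are about the same.

The energies come last in this account. The setting, unless another is named: electronic energy, ωB97X-D/def2-TZVP//B3LYP-D3(BJ)/def2-SVP, the gas phase, with a barrier measured from the separated molecules. The overall step has a -29.4 kcal/mol reaction energy between the separate, relaxed molecules of the two sides, in electronic energy at ωB97X-D/def2-TZVP//B3LYP-D3(BJ)/def2-SVP in the gas phase. Splitting the climb between the two partners, the electronic distortion energy of partner B at B3LYP-D3(BJ)/def2-SVP in the gas phase, 10.0 kcal/mol, is smaller than that of partner A, 14.2 kcal/mol. The 14.2 kcal/mol of electronic energy to distort partner A, the 10.0 kcal/mol of electronic energy to distort partner B and the electronic interaction energy of -13.9 kcal/mol between them add up to the barrier of 10.3 kcal/mol in electronic energy above the separated molecules at B3LYP-D3(BJ)/def2-SVP in the gas phase. A continuum medium can be applied as well. At B3LYP-D3(BJ)/def2-SVP, in electronic energy, the SMD (solvation model based on density) continuum model of toluene in place of the gas phase raises the barrier, counted from the separated molecules, by 1.1 kcal/mol. At B3LYP-D3(BJ)/def2-SVP, in electronic energy, the SMD (solvation model based on density) continuum model of acetonitrile in place of the gas phase raises the barrier, counted from the separated molecules, by 1.7 kcal/mol. Back in the gas phase, the barrier itself depends on the method: with the saddle point and the minima on both sides kept as optimised at B3LYP-D3(BJ)/def2-SVP, the barrier in electronic energy above the separated molecules in the gas phase comes to 10.3 kcal/mol at B3LYP-D3(BJ)/def2-SVP, 14.3 kcal/mol at M06-2X/6-311+G(d,p), 9.0 kcal/mol at PBE0-D3(BJ)/def2-SVP, 15.3 kcal/mol at ωB97M-V/def2-TZVP and 16.5 kcal/mol at ωB97X-D/def2-TZVP. The blind forecast of 14.5 kcal/mol for the barrier in electronic energy above the separated molecules at ωB97X-D/def2-TZVP//B3LYP-D3(BJ)/def2-SVP in the gas phase was 2.0 kcal/mol too low, which counts as a hit.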